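`N#C[C:1]([CH:4]=[CH2:2])=[CH2:7].C=CC(=O)[CH:6]=[CH2:3]`

Two bonds have to be made: C2-C6 forms and C7-C3 forms. No bond is cut outright. Within the diene `N#C[C:1]([CH:4]=[CH2:2])=[CH2:7]`, C2-C4 drops to a single bond, C1-C7 drops to a single bond, and C4-C1 rises to a double bond. Within the partner `C=CC(=O)[CH:6]=[CH2:3]`, C6-C3 drops to a single bond. C1 carries the cyano group, and C6 carries the carbonyl group with its untouched vinyl arm. The drawn product is `C=CC(=O)[C@@H]1CC=C(C#N)CC1`, a cyclohexene.

What has to be known about the crossing itself? In the optimised saddle point the reacting atoms form a ring of six atoms, the diene is s-cis, and the approach is exo. This geometry, along with the minima on both sides, was found at B3LYP-D3(BJ)/def2-SVP in the gas phase. The other levels are single points on those same geometries.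

A sceptic then asks what a barrier means before accepting any value. Here energies are given in electronic energy at B3LYP-D3(BJ)/def2-SVP in the gas phase, unless something else is named, and a barrier is counted from the separated molecules.

How much does the answer depend on the level that is named? Which way does each change of level push it, and by how much? Take the plain version of the hybrid as the opening case: set against B3LYP-D3(BJ)/def2-SVP, B3LYP/6-31G(d)//B3LYP-D3(BJ)/def2-SVP raises the barrier, counted from the separated molecules, by 7.9 kcal/mol, both in electronic energy in the gas phase. Next the other level: set against B3LYP-D3(BJ)/def2-SVP, M06-2X/6-31G(d)//B3LYP-D3(BJ)/def2-SVP raises the barrier, counted from the separated molecules, by 2.9 kcal/mol, both in electronic energy in the gas phase.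

With the shifts known, what are the heights themselves? The geometry's own level yields a barrier of 6.8 kcal/mol in electronic energy above the separated molecules at B3LYP-D3(BJ)/def2-SVP in the gas phase. The single point that comes next has a barrier of 14.7 kcal/mol in electronic energy above the separated molecules at B3LYP/6-31G(d)//B3LYP-D3(BJ)/def2-SVP in the gas phase. The remaining single point returns a barrier of 9.7 kcal/mol in electronic energy above the separated molecules at M06-2X/6-31G(d)//B3LYP-D3(BJ)/def2-SVP in the gas phase.

And what is paid back once both new bonds are closed? In the same order of levels, the calculation finds a reaction energy of -48.6 kcal/mol in electronic energy between the separate, relaxed molecules of the two sides at B3LYP-D3(BJ)/def2-SVP in the gas phase. Then comes a reaction energy of -41.7 kcal/mol in electronic energy between the separate, relaxed molecules of the two sides at B3LYP/6-31G(d)//B3LYP-D3(BJ)/def2-SVP in the gas phase. The final entry is a reaction energy of -53.9 kcal/mol in electronic energy between the separate, relaxed molecules of the two sides at M06-2X/6-31G(d)//B3LYP-D3(BJ)/def2-SVP in the gas phase.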